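Question: the chain `[H]/N=[C:3](/[N:2]=[C:1](C)[CH3:9])[CH3:7]` can rearrange or fragment by three unimolecular paths; which bonds change on each, and how do the computed barriers compare?

Read the structure as drawn. An imino nitrogen that carries one hydrogen is doubly bonded to C3, which also bears the methyl carbon C7. C3 is singly bonded to N2, and N2 is doubly bonded to C1, which bears two methyl groups. One of these methyl carbons is C9.

On path 2, `[H]/N=[C:3](/[N:2]=[C:1](C)[CH3:9])[CH3:7]>>[CH4:7].C[C:1]([N:2]=[C:3]=N)=[CH2:9]`, the hydrogen H9 leaves C9 and goes to C7. C9-H9 breaks, C7-H9 forms and C7-C3 breaks. Methane is released beside `C=C(C)N=C=N`. The reacting atoms form a ring of six atoms at the transition state. On path 3, `[H]/[N:4]=[C:3](\C)[N:2]=[C:1](C)C>>C[C:1]1(C)[N:2]=[C:3](C)[NH:4]1`, the imino nitrogen is labelled N4. C1-N4 forms, and the product `CC1=NC(C)(C)N1` contains a ring of four atoms as drawn. On path 1, `[H]/[N:4]=[C:3](\C)[N:2]=[C:1](C)[CH3:9]>>C[C-:1]=[N+:2]=[C:3](C)[NH:4][CH3:9]`, a whole methyl group moves. C9-C1 breaks and C9-N4 forms, and the product `C[C-:1]=[N+:2]=[C:3](C)[NH:4][CH3:9]` is drawn with formal charges on C1 and N2.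

From the structures alone, the forecaster reasoned that path 3 forms only a single bond between chain ends already within reach. It should therefore be the least demanding path, in the forecaster's view. The forecaster argued that path 2 changes three bonds at once and needs a methyl group as the departing fragment, which carbon was thought to do poorly. The forecaster expected that the six-atom arrangement would keep this path in the middle. The forecaster judged that path 1 would stand at the top, since a methyl migration over a long distance should combine an awkward bridging arrangement with a charge-separated product.

For everything that follows, energies are given in electronic energy at ωB97M-V/def2-TZVP//B3LYP-D3(BJ)/def2-SVP in the gas phase, unless something else is named, and a barrier is counted from the minimum at the reactant end of the path. On the ranking: the blind forecast that the barriers would rise in the order path 3, path 2 and path 1 holds: in rising order of the barrier in electronic energy above the minimum at the reactant end of the path at ωB97M-V/def2-TZVP//B3LYP-D3(BJ)/def2-SVP in the gas phase: path 3, 34.3 kcal/mol; path 2, 80.0 kcal/mol; path 1, 99.0 kcal/mol.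

Now each saddle point in turn. For path 2 the optimised structure has lengths of 1.48 Å for C7-H9 and 1.34 Å for C9-H9 and 2.24 Å for C7-C3 at the transition state of path 2. For words on bond progress and for charges, the charges are IAO charges and the bond orders are of Wiberg's kind, in the IAO basis, at B3LYP-D3(BJ)/def2-SVP. As for the sequence within this path, at the transition state of path 2, C7-C3 is further along than C7-H9, and at the transition state of path 2, C7-C3 is further along than C9-H9. The departing methyl carbon appears as C7 with a charge of -0.57 e at the transition state of path 2, beside C3 with a charge of 0.30 e. The closing bond of path 3 is found as C1-N4 at 2.07 Å at the transition state of path 3, with C1 with a charge of 0.35 e and N4 with a charge of -0.53 e. The migrating methyl group of path 1 sits between its two partners, with lengths of 1.99 Å for C9-N4 and 2.38 Å for C9-C1 at the transition state of path 1. On where the saddle points lie along their paths, the transition state is central in all three paths.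

The product sides come next: in rising order of the reaction energy in electronic energy between the minima at the two ends of the path at ωB97M-V/def2-TZVP//B3LYP-D3(BJ)/def2-SVP in the gas phase: path 3, 7.7 kcal/mol; path 2, 21.0 kcal/mol; path 1, 46.0 kcal/mol.

For the verdict, path 3 is favoured over path 2, of the paths computed, and the barrier in electronic energy above the minimum at the reactant end of the path at ωB97M-V/def2-TZVP//B3LYP-D3(BJ)/def2-SVP in the gas phase of path 3 lies 45.7 kcal/mol below that of path 2.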